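Which bonds have to be made and broken when the two molecules of `O=C1CCC[CH:10]=[C:5]1Cl.C[C:4](=[O:1])[O:6][OH:7]>>O=C1CCC[C@H:10]2[C@:5]1(Cl)[O:7]2.C[C:4]([OH:1])=[O:6]` react, and what sits at the reacting atoms? The step drawn here, read from left to right, is an epoxidation of an alkene by a peracid (the Prilezhaev reaction).

C10-O7, C5-O7 and H7-O1 have to be made; O7-H7 and O7-O6 have to be broken. The alkene partner is `O=C1CCC[CH:10]=[C:5]1Cl`, a cyclohexenone: a six-membered carbocycle that holds a ketone, three methylene groups and the double bond between C10 and C5. C5 carries chlorine and is bonded directly to the ketone carbon. C10, the other alkene carbon, carries one hydrogen and is bonded to a methylene group of the ring. The oxidant is `C[C:4](=[O:1])[O:6][OH:7]`, peracetic acid: C4 bears a methyl group, is double-bonded to O1 and single-bonded to O6, and O6 is joined to O7, which bears H7.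

O7 is the oxygen that passes to the alkene: C10-O7 and C5-O7 form, both alkene carbons bond to this one atom, and C10-C5 drops to a single bond. O7-O6 breaks, O7-H7 breaks, and H7-O1 forms. In the acid fragment, C4-O1 drops to a single bond and O6-C4 rises to a double bond. The new ring in `O=C1CCC[C@@H:10]2[O:7][C@:5]12Cl` is the three-membered epoxide of C10, C5 and O7; C5 now bears chlorine, O7, C10 and the ketone carbon, and C10 bears hydrogen, O7, C5 and a methylene group. The other product is `C[C:4](=[O:6])[OH:1]`, acetic acid, with the former H7 on O1 and O6 as its carbonyl oxygen.

Both barriers are electronic energies in the gas phase, counted from the separated molecules, on geometries from B3LYP-D3(BJ)/def2-SVP. Between B3LYP-D3(BJ)/def2-SVP and B3LYP-D3(BJ)/def2-TZVP this step's barrier moves by +2.8 kcal/mol: from 14.5 kcal/mol to 17.3 kcal/mol. The 176 steps of its class computed alike show +1.9 kcal/mol in the median for that change, eight of ten between +0.8 kcal/mol and +3.0 kcal/mol: this step lies inside that span. What to allow for on a next step of this class computed alike: 1.1 kcal/mol around the barrier at B3LYP-D3(BJ)/def2-SVP with the class's median added, as in eight of ten or more of these steps. For this step the sum is 16.4 kcal/mol and the barrier at B3LYP-D3(BJ)/def2-TZVP 17.3 kcal/mol: 0.9 kcal/mol apart, within the allowance; with nothing added the two barriers lie 2.8 kcal/mol apart; this step is itself among the 176 steps counted.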